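I take the step as drawn: `C=C1C[C@@H](C(=O)O)[C@@H]([N@@H+:11](CC)[C@:3](Oc2ccccc2)(OC(C)(C)C)[O-:2])C1.[c:10]1([nH:5]cccc1)=[O:7]>>O(c1ccccc1)[C@:3]([N:11](CC)[C@H]1CC(=C)C[C@H]1C(=O)O)([OH:2])OC(C)(C)C.[c:10]1([OH:7])[n:5]cccc1`.

The change drawn is a proton relay via 2-pyridone which converts a zwitterionic tetrahedral adduct into the neutral form.

The forecaster pictured the pyridone as a shuttle working at both ends. It reasoned that N5 would hand H5 to the alkoxide oxygen O2 while O7 would take H11 from the ammonium nitrogen N11. The forecaster thought the charge-separated reactant would be poorly stabilised in the gas phase. It reasoned that the alkoxide would be strongly basic and the ammonium a good acid. The forecaster argued that cancelling this charge separation should release a great deal of energy. It expected that release to exceed the cost of making the hydroxy tautomer. The forecaster inferred that the heavy atoms would need little reorganisation. It concluded that the barrier should stay down on both counts.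

The forecaster judged the alkoxide to be the strongest driving partner. It expected N5-H5 to be clearly stretched at the transition state. The forecaster assumed that the ammonium and the neutral pyridone oxygen had similar proton affinities, which is probably mistaken, as the ammonium's parent amine should be clearly the stronger base. It expected H11 to be moving toward O7 without being fully bound to it at the transition state. It guessed a barrier and a length for each of these two bonds.

I read the drawing for myself now. C3 carries four groups: O2, the phenoxy oxygen, the tert-butoxy oxygen and N11. O2 bears the negative formal charge. N11 bears the positive one. Its neighbours are H11, the ethyl group, C3 and a carbon of the five-membered ring. That ring also carries a carboxylic acid group and a methylene end. The pyridone is a six-membered ring. N5 bears H5, and C10 bears O7. Two bonds form: O2-H5 and H11-O7. Two bonds break: N11-H11 and N5-H5. In the products N11 is neutral and O2 carries the former H5. O7 carries the former H11, and N5 bears no hydrogen. I commit to that reading. The formal charges of the reactant are gone in the product.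

Time for the calculation.

The neural network potential OrbMol v2 yielded both geometries and energies.

Gas-phase electronic energy is meant, counted from the minimum at the start of the path; at the start of the path the molecules form one complex.

I want the energy balance. The step comes out with a -0.2 kcal/mol reaction energy between the minima at either end, with the products together as one complex. Now the height. The calculation returns a barrier that comes to 7.1 kcal/mol. The blind forecast of 3.0 kcal/mol for the barrier was 4.1 kcal/mol too low. A single conformer and arrangement of the partners was followed, and a lower one is not ruled out.

On to the bonds. H11 is my next question. I begin with N11-H11 measuring 1.05 Å at the start of the path. Next comes N11-H11 at 1.12 Å at the transition state. Its partner is H11-O7 at 1.45 Å at the saddle. The guess of 1.35 Å for H11-O7 turned out 0.10 Å too short. Then comes H11-O7 at 0.99 Å in the path's last minimum.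

I want orders too. Wiberg bond orders stem from GFN2-xTB. For H11 I read N11-H11 with a bond order of 0.66 in the transition structure and H11-O7 with a bond order of 0.22. For H5 I read N5-H5 with a bond order of 0.33 and O2-H5 with a bond order of 0.53. Two further bonds belong here. The calculation assigns C3-O2 with a bond order of 1.13 and O7-C10 with a bond order of 1.38.

Back to lengths, and to H5. On the oxygen side I note O2-H5 at 1.14 Å at the transition state, and then O2-H5 at 1.00 Å at the product end. H11-O7 in the transition structure, 1.45 Å, is longer than O2-H5, 1.14 Å. One bond remains. I begin with N5-H5 at 1.04 Å at the reactant end. Next comes N5-H5 at 1.38 Å at the saddle point. The guess of 1.30 Å for N5-H5 proved 0.08 Å too short. The potential mimics ωB97M-V/def2-TZVPD. One shift fitted to DFT on related steps lowered the energy of the saddle point by three tenths of a kcal/mol. Zero-point energy is left out of the electronic energies, while a hydrogen moves in this step.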